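`C=C/[CH:9]=[N+:2](/C)[O-:3].FC(F)[C:6]#[CH:4]>>C=C[C@@H:9]1[N:2](C)[O:3][C:6](C(F)F)=[CH:4]1`

`C/[N+:2]([O-:3])=[CH:9]/C1CC1.FC(F)[C:6]#[CH:4]>>C[N:2]1[O:3][C:6](C(F)F)=[CH:4][C@H:9]1C1CC1`

The two reactions drawn here belong to one class: read from left to right, each is a 1,3-dipolar cycloaddition of a nitrone to an alkyne.

One group is changed from one drawing to the other: a vinyl group in the vinyl member, a cyclopropyl group in the cyclopropyl member. The rest of the two drawings is the same. That group sits on C9 of the nitrone, and C9 also carries one hydrogen. C9 is double-bonded to N2, which bears a methyl group and a positive formal charge. N2 is joined to O3, which bears the negative formal charge. The partner in both reactions is a terminal alkyne: C4 carries a hydrogen and C6 carries a difluoromethyl group. Two bonds form, C9-C4 and O3-C6, and no bond is drawn as breaking. C9-N2 drops to a single bond, and C4-C6 drops to a double bond. The changed group therefore stands directly on an atom that gains a bond. The carbon-carbon double bond of the vinyl member's group and the three-membered ring of the cyclopropyl member's group are drawn unchanged in the products. Each product is a neutral five-membered ring of C9, N2, O3, C6 and C4.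

The barriers are given at B3LYP-D3(BJ)/def2-SVP, in the gas phase, all of them; the zero of both barriers is the separated molecules; which barrier is the lower is said only for gaps over 1.0 kcal/mol; one set of geometries, from B3LYP-D3(BJ)/def2-SVP, serves both kinds of energy, and the harmonic frequencies come from there too; a free energy here means 298.15 K and an ideal gas at 1 atm for every molecule; the free energy, unlike the electronic energy, counts that two separate molecules give up free motion to reach one saddle point.

The vinyl member's barrier stands at 7.1 kcal/mol and the cyclopropyl member's at 4.5 kcal/mol in electronic energy; the gap is 2.6 kcal/mol, and the lower barrier is the cyclopropyl member's.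

The barriers in free energy are 20.6 kcal/mol for the vinyl member and 18.5 kcal/mol for the cyclopropyl member; the gap is 2.1 kcal/mol, and the lower barrier is the cyclopropyl member's.

With the change of the kind of energy the vinyl member's barrier moves by +13.5 kcal/mol and the cyclopropyl member's by +14.0 kcal/mol; the gap, the cyclopropyl member's barrier less the vinyl member's, goes from -2.6 kcal/mol to -2.1 kcal/mol: a move of 0.5 kcal/mol.

For the 264 pairs counted in this class, which 272 reactions make up, 13.4 kcal/mol is the median size of a barrier's move and 0.5 kcal/mol that of a gap's; eight of ten gaps move by 0.9 kcal/mol or less; counted over the 181 pairs whose gap is called in electronic energy: the same order in free energy in 162, the other order in none, too close to call in 19; this pair is among those counted.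

As for a further pair of this class, the gap in electronic energy carries over to free energy as it is, within 0.9 kcal/mol in eight cases of ten; a barrier by itself moves by 13.4 kcal/mol in the median, at least twice as far as a gap (0.5 kcal/mol); what is counted is what the change of the kind of energy does to a pair's gap, not the error of the harmonic treatment.

For this pair the gap's move is 0.5 kcal/mol: within the 0.9 kcal/mol that covers eight cases of ten; the pair's order holds: the cyclopropyl member has the lower barrier in electronic energy and in free energy.

How often such an estimate holds was counted on some computed cases of the class; for further cases it may hold less often.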